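What could the forecaster see, and what was hidden from it? It could see the reactant `C1O[C@H]2CO[C@@H]12` and the product `C1O[C@@H]2C[C@H]1O2`, the atom labels of `C1[C@@H]2O[CH2:6][C@@H:4]2[O:5]1>>C1[C@@H]2O[C@H:6]([O:5]1)[CH2:4]2`, and the list of bonds that change. It saw no energy, no distance and no bond order. From the drawing anyone can read the following. H6 sits on C6 in the reactant and on C4 in the product. O5 sits on C4 in the reactant and on C6 in the product. C4 and C6 are neighbours, joined by a carbon-carbon bond that stays. C6 also carries the other ring oxygen. No atom from outside takes part.

How did the reasoning run from there? The forecaster pictured the two migrating groups passing each other over the one carbon-carbon bond. It reasoned that such an exchange would have no cheap route, since hydrogen and oxygen would each have to bridge the two carbons while charge separates between an alkoxide-like oxygen and a cation-like carbon pair. The forecaster thought that the ring oxygen next to C6 should soften this somewhat. It expected no strong pull from the product side, so the saddle point should lie midway along the path. The barrier was guessed on these considerations. For the oxygen, the forecaster assumed that both of its partial bonds would be stretched to a like extent. It argued that O5 should lean slightly toward C6, so that the forming bond would be the marginally shorter of the two.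

What has to be known before anything else? Where the atoms are at the saddle point. The reacting atoms form a ring of four atoms there, and the stationary point carries a single imaginary frequency of 1309i cm-1. Begin with the oxygen bond that breaks. The optimised reactant has an O5-C4 distance of 1.43 Å at the reactant end of the path, and the saddle point has an O5-C4 distance of 2.05 Å at the transition state. On this length, the forecast of 1.99 Å for O5-C4 came out 0.06 Å too short, which counts as a hit.

And where is O5 with respect to its new partner? The calculation finds an O5-C6 distance of 2.59 Å, against an O5-C6 distance of 1.42 Å at the product end of the path. The blind forecast of 1.94 Å for O5-C6 at the transition state came out 0.65 Å too short.

The hydrogen is the next thing to locate. Its two distances come out as a C6-H6 distance of 1.50 Å and a C4-H6 distance of 1.38 Å. Which of the four stretches carries the imaginary mode? For the hydrogen, of the stretching of the four forming and breaking bonds in the imaginary mode, C6-H6 makes up 51%, and of the stretching of the four forming and breaking bonds in the imaginary mode, C4-H6 makes up 41%. For the oxygen, of the stretching of the four forming and breaking bonds in the imaginary mode, O5-C4 makes up 8%, and of the stretching of the four forming and breaking bonds in the imaginary mode, O5-C6 makes up 0%.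

Distances alone do not say how far a bond has changed, so a measure is needed: the charges are IAO charges and the bond orders are of Wiberg's kind, in the IAO basis. By that measure, O5-C4 has made 72% of its change in bond order at the transition state, and O5-C6 has made 6% of its change in bond order. For the hydrogen pair, C6-H6 has made 63% of its change in bond order, and C4-H6 has made 46% of its change in bond order. As for the sequence, along the path O5-C6 lags behind O5-C4, while along the path C6-H6 and C4-H6 change together. What does O5 carry meanwhile? The analysis assigns it a charge of -0.42 e on O5 at the reactant end of the path and a charge of -0.67 e on O5 at the transition state. C6 has a charge of -0.05 e on C6 at the reactant end of the path and a charge of 0.19 e on C6 at the transition state.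

Where, then, does the saddle point lie on the way from one minimum to the other? On average the four forming and breaking bonds stand at 47% of their change in bond order. The blind forecast that the transition state would be central holds: the transition state is central.

Only the energies remain, and they need a convention: the level is B3LYP-D3(BJ)/def2-SVP in the gas phase and the energies are given in electronic energy, unless something else is named; a barrier is counted from the minimum at the reactant end of the path. The two ends of the path are related by a reaction energy in electronic energy between the minima at the two ends of the path at B3LYP-D3(BJ)/def2-SVP in the gas phase that comes to -12.0 kcal/mol. How high is the climb? The computed path has an 80.1 kcal/mol barrier in electronic energy above the minimum at the reactant end of the path at B3LYP-D3(BJ)/def2-SVP in the gas phase. Against that figure, the blind forecast of 56.0 kcal/mol for the barrier in electronic energy above the minimum at the reactant end of the path at B3LYP-D3(BJ)/def2-SVP in the gas phase came out 24.1 kcal/mol too low.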